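Which bonds have to be made and broken in `C/[N+:2]([CH2-:4])=[CH:5]/C#N.CC(=O)[C:1](C)=[CH2:6]>>CC(=O)[C@:1]1(C)[CH2:4][N:2](C)[C@H:5](C#N)[CH2:6]1`? Two bonds form, C5-C6 and C4-C1. No bond breaks outright. C6-C1 drops to a single bond, and C4-N2 is drawn single on both sides of the arrow. No hydrogen changes its atom, and every substituent stays on the atom that carries it in the reactants.

What do the two partners bring? One partner, `[CH2-:4]/[N+:2](C)=[CH:5]\C#N`, offers a chain of three atoms: C4, N2 and C5. C4 is a methylene end with a formal negative charge. N2 carries a methyl group, a formal positive charge and a double bond to C5, and C5 bears the cyano group. The other partner, `[CH2:6]=[C:1](C)C(C)=O`, has its double bond between C1 and C6. C6 is a methylene end, and C1 carries a methyl group and an acetyl group.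

Which end meets which? The labels pair C4 with C1 and C5 with C6. The methylene end of the cyano partner therefore goes to the substituted alkene carbon, and the cyano-bearing carbon goes to the methylene end of the ketone partner. Both new bonds belong to the same step.

What comes out? The product `CC(=O)[C@@:1]1(C)[CH2:6][C@@H:5](C#N)[N:2](C)[CH2:4]1` is a five-membered ring, running C1, C4, N2, C5, C6 and back to C1. Every bond of this ring is drawn single, and the double bond at the nitrogen has no counterpart in the product. N2 keeps its methyl group, C5 keeps its cyano group and its hydrogen, and C1 now has four carbon neighbours. C1 and C5 are both drawn as stereocentres.

What shape does the step take on its way there? The transition state between these structures has the exo shape, with the acetyl carbonyl group s-trans to the reacting C6-C1 double bond.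

How high is the barrier of this step? Each number in a solvent rests on single points at the gas-phase geometries, in electronic energy at B3LYP-D3(BJ)/def2-SVP, and is set against the gas phase; the barrier is counted from the complex of the two partners; up to 0.5 kcal/mol counts as about the same. The calculation finds a barrier of 6.7 kcal/mol in the gas phase for this step.

With the conductor-like model, acetonitrile lowers the barrier by 0.3 kcal/mol; toluene lowers it by 0.1 kcal/mol: both count as about the same as in the gas phase. With SMD, acetonitrile lowers the barrier by 0.1 kcal/mol; toluene raises it by 0.2 kcal/mol: both count as about the same as in the gas phase. The conductor-like model and SMD lie within 0.5 kcal/mol of each other in the barrier, for each solvent.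

Charges are IAO charges. The labelled atoms are C1 with its methyl and acetyl groups, its methylene partner C6, the methylene end C4, the nitrogen N2 with its methyl group, and the cyano-bearing carbon C5; at them C5-C6 and C4-C1 form and C6-C1 drops to a single bond. Signs aside, the labelled atoms bear 0.18 e less charge at the transition state than at the reactant end of the path. Of every 100 steps computed alike whose labelled atoms bear over 0.10 e less charge, signs aside, at the transition state, acetonitrile in the conductor-like model lowers the barrier in 31, leaves it about the same in 36 and raises it in 33: this step is one of the 36 with about the same barrier; in SMD acetonitrile leaves this step's barrier about the same.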